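A fused bicycle with too much going on at one nitrogen: the forecaster thought that on first sight of `C=[C:7]1[N:6]2[C:5](=O)OC[CH:2]12`. I take the same starting point and read the drawing. N6 sits in a three-membered ring with C2 and C7. C7 carries an exocyclic methylene group. N6 also belongs to a five-membered ring through the carbonyl carbon C5. The product is `C=[C:7]=[N:6][CH:2]1CO[C:5]1=O`. I list the changes. C2-C7 breaks. N6-C5 breaks. C2-C5 forms. The carbonyl carbon leaves nitrogen and lands on carbon. The five-membered ring becomes a four-membered one, and the three-membered ring is gone. C7 ends up as the middle atom of a cumulated chain that hangs on N6. The reacting atoms C2, C5, N6 and C7 make a ring of four atoms at the saddle point.

Now the forecast, before I look at any number. The forecaster reasoned that the driving forces were mixed. It reasoned that opening the small ring would help, while a four-membered ring and the loss of the bond between nitrogen and carbonyl carbon would cost. The forecaster argued that cleaving two strong bonds in one go should make the climb hard, and it guessed the barrier on those lines. On the geometry, the forecaster pictured the ring opening as the motor of the whole reorganisation. The carbon-carbon bond of the small ring should therefore be well stretched at the top. The forecaster thought that the acyl shift would trail the opening, so that the bond from nitrogen to the carbonyl carbon should be elongated to a smaller degree. With both old bonds partly gone and the new one partly made, and with the two ends expected to be of like stability, the forecaster concluded that the top would sit midway.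

I go to the computed geometry, bond by bond. I start with the small ring. In the optimised structures I find a C2-C7 distance of 1.45 Å at the reactant end of the path and a C2-C7 distance of 1.52 Å at the transition state. The forecast of 2.05 Å for C2-C7 was 0.53 Å too long. I move on to the bond at the carbonyl carbon. Here the calculation has an N6-C5 distance of 1.44 Å at the reactant end of the path and an N6-C5 distance of 1.96 Å at the transition state. For this bond, the forecast of 1.95 Å for N6-C5 was 0.01 Å too short, which counts as a hit. The new bond comes next: the saddle point shows a C2-C5 distance of 1.77 Å, against a C2-C5 distance of 1.55 Å at the product end of the path.

Lengths are one measure. I want a second one. A word on terms: by bond order is meant the Wiberg bond order in the IAO basis, by charge the IAO charge, at B3LYP-D3(BJ)/def2-SVP. On that measure, N6-C5 stands at 70% of its change in bond order at the transition state, and C2-C5 stands at 58% of its change in bond order. For the bond of the small ring, C2-C7 stands at 19% of its change in bond order. As for the sequence, along the path C2-C7 lags behind N6-C5, and along the path C2-C5 changes before C2-C7. The forecaster's guess that the acyl shift would trail the ring opening does not hold. I also check the shape of the path: the path has a single stage. The average is what I need next: the three forming and breaking bonds have made 49% of their change in bond order on average at the transition state. Where the top lies: the blind forecast that the transition state would be central holds: the saddle point is central.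

Energy is left. The convention: what follows is electronic energy at ωB97M-V/def2-TZVP on geometries from B3LYP-D3(BJ)/def2-SVP in the gas phase wherever nothing else is named, with each barrier counted from the minimum at the reactant end of the path. I take the two ends of the path, and the calculation gives a 3.5 kcal/mol reaction energy in electronic energy between the minima at the two ends of the path at ωB97M-V/def2-TZVP//B3LYP-D3(BJ)/def2-SVP in the gas phase. Then the height of the climb. The step has a 73.7 kcal/mol barrier in electronic energy above the minimum at the reactant end of the path at ωB97M-V/def2-TZVP//B3LYP-D3(BJ)/def2-SVP in the gas phase. The blind forecast of 38.0 kcal/mol for the barrier in electronic energy above the minimum at the reactant end of the path at ωB97M-V/def2-TZVP//B3LYP-D3(BJ)/def2-SVP in the gas phase was 35.7 kcal/mol too low.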